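The groups on and next to the reacting atoms can be read from the drawn reaction, `[CH:5]#[N+:3][CH2-:8].C/[CH:1]=[CH:9]/Sc1ccccc1>>C[C@@H:1]1[CH:5]=[N:3][CH2:8][C@H:9]1Sc1ccccc1`. The step drawn here, read from left to right, is a 1,3-dipolar cycloaddition of a nitrile ylide to an alkene. The nitrile ylide is a chain of three heavy atoms that carries no substituent beyond hydrogen. C5 is a methine carbon with one hydrogen, joined by a triple bond to N3. N3 bears the formal positive charge and has a single bond to C8. C8 is a methylene end with two hydrogens and the formal negative charge. The alkene has a separate group at each end of its double bond. C1 bears a methyl group and one hydrogen. C9 bears one hydrogen and a sulfur atom, and that sulfur links C9 to an unsubstituted phenyl ring. The methyl group and the sulfur stand on opposite sides of the double bond as drawn. Two bonds form between the molecules. C5-C1 joins the methine end of the ylide to the methyl-bearing alkene carbon, and C8-C9 joins the methylene end to the sulfur-bearing alkene carbon. C1-C9 drops to a single bond. The product has a new five-membered ring of C1, C5, N3, C8 and C9 and carries no formal charges; in it C5 has a double bond to N3, and C1 and C9 are stereocentres bearing the methyl group and the sulfur. Geometries from B3LYP-D3(BJ)/def2-SVP; on them electronic energies in the gas phase, barriers from the separated molecules. 4.0 kcal/mol at B3LYP-D3(BJ)/def2-SVP, 5.8 kcal/mol at B3LYP-D3(BJ)/def2-TZVP: this step's barrier moves by +1.8 kcal/mol between the two. Among the 104 steps of its class computed alike the median move is +1.8 kcal/mol; between +1.4 kcal/mol and +2.2 kcal/mol lie eight of ten: this step lies inside that span. The barrier at B3LYP-D3(BJ)/def2-SVP with the class's median added came within 0.4 kcal/mol of the barrier at B3LYP-D3(BJ)/def2-TZVP in eight of ten or more of these steps: allow for as much on a next step of the class. For this step too the sum came within the allowance: 5.8 kcal/mol, 0.0 kcal/mol from its barrier at B3LYP-D3(BJ)/def2-TZVP; without the median added the miss is 1.8 kcal/mol; this step is one of the 104 steps counted.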